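Note to self, groups at the reacting atoms, read off the drawing: `O=[C:7]1[CH2:2]/[C:5](=C/Cc2ccccc2)[O:9]1>>O=[C:7]=[CH2:2].C(Cc1ccccc1)=[C:5]=[O:9]`. C7 carries the carbonyl oxygen. C2 is a methylene carbon with two hydrogens and nothing else on it, and it links C7 to C5. C5 carries an exocyclic double bond to a carbon that has one hydrogen and a benzyl group, the phenyl ring sitting one methylene away from that alkene carbon. O9 is the ring oxygen, with no group of its own, and it joins C5 to C7. The reactant is a lactone with a four-membered ring and an exocyclic alkene on that ring.

Now the change: C2-C5 breaks and C7-O9 breaks, which opens the ring and gives two molecules. C2-C7 rises to a double bond, and that makes the parent ketene, with C7 doubly bonded to C2 and to its oxygen. O9-C5 rises to a double bond, and that makes the second product, a benzyl-substituted ketene, in which C5 now bears a double bond on each side.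

For this reaction's class there is a card (the numbers of one class's reactions, counted together), made from 54 reactions that we computed ourselves; as drawn, each is a [2+2] cycloreversion of a 4-alkylidene beta-lactone to two ketenes; all of them start from a beta-lactone with no group at position 3 and an exocyclic double bond at position 4 whose outer carbon bears either one group or methyl and a second group, a 4-isopropylidene beta-lactone with one group at position 3, or a 4-methylene beta-lactone with methyl and a second group at position 3. The setting: electronic energy, ωB97M-V/def2-TZVP//B3LYP-D3(BJ)/def2-SVP, the gas phase; a barrier is measured from the minimum at the reactant end of the path. 49.7 kcal/mol is the card's median barrier, and 45.1 kcal/mol to 54.1 kcal/mol holds eight of ten of its barriers. Tried on its own members, each left out in turn, the median of the others misses the calculated barrier by 2.6 kcal/mol on the mean; 52% of these estimates lie within two kcal/mol. Left out in its turn, this reaction is given 49.6 kcal/mol. Computed, this reaction's barrier comes to 49.7 kcal/mol. This reaction's barrier falls inside the span of eight of ten of the card's barriers. By 0.1 kcal/mol the estimate is too low: a miss smaller than the card's mean error, 2.6 kcal/mol. At the saddle point, the card has C2-C5 between 1.61 Å and 1.77 Å in eight of ten reactions and estimates 1.65 Å; calculated: 1.62 Å; the card has C7-O9 between 2.32 Å and 2.46 Å in eight of ten reactions and estimates 2.41 Å; calculated: 2.42 Å.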